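`C[C:7](=O)[O:8]/[CH:5]=[CH:2]\[CH:6]=[N:4]\C1CCC1`

Start with what hangs on the reacting atoms. An acetyl group sits on O8, and O8 sits on C5. C5 is double-bonded to C2, C2 is joined to C6, and C6 is double-bonded to N4. N4 carries a cyclobutyl group. The step as drawn is `C[C:7](=O)[O:8]/[CH:5]=[CH:2]\[CH:6]=[N:4]\C1CCC1>>C[C:7](=O)[N:4](C1CCC1)/[CH:6]=[CH:2]\[CH:5]=[O:8]`. The step drawn here, read from left to right, is a 1,5-shift of an acyl group from oxygen to nitrogen. On the right-hand side the acetyl carbon C7 sits on N4, and O8 is the oxygen of an aldehyde at C5. The bond N4-C7 forms and O8-C7 breaks. C5-O8 rises to a double bond, and so does C6-C2. N4-C6 drops to a single bond, and so does C2-C5.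

The forecaster pictured a moderately nucleophilic imine nitrogen attacking an ester carbon with no solvent to help. It reasoned that charge separation would develop on the way. The forecaster argued that the conjugated leaving fragment would ease the cost, but that the chain would still have to distort out of planarity. It expected a tetrahedral-like carbon to be passed on the way over. For the overall change, the forecaster reasoned that an amide would be stabilised better than an ester, and that a carbon-oxygen double bond would be stronger than a carbon-nitrogen double bond. It expected some lost conjugation at the enol oxygen to count against this, and it concluded that the product should lie clearly below the reactant.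

Barriers are counted from the reactant at its lowest located minimum; unless something else is named they are given in electronic energy, in the gas phase, at ωB97M-V/def2-TZVP//B3LYP-D3(BJ)/def2-SVP. The calculation gives a 16.1 kcal/mol barrier in electronic energy above the reactant at its lowest located minimum at ωB97M-V/def2-TZVP//B3LYP-D3(BJ)/def2-SVP in the gas phase. The blind forecast of 27.0 kcal/mol for the barrier in electronic energy above the reactant at its lowest located minimum at ωB97M-V/def2-TZVP//B3LYP-D3(BJ)/def2-SVP in the gas phase lies 10.9 kcal/mol over the calculated value.

Zero-point energy is the first correction to look at, and with it the step has a 16.1 kcal/mol barrier in electronic energy with zero-point energy above the reactant at its lowest located minimum at ωB97M-V/def2-TZVP//B3LYP-D3(BJ)/def2-SVP in the gas phase. Enthalpy brings a 15.2 kcal/mol barrier in enthalpy above the reactant at its lowest located minimum at ωB97M-V/def2-TZVP//B3LYP-D3(BJ)/def2-SVP in the gas phase. The harmonic free energy brings an 18.5 kcal/mol barrier in free energy (harmonic, 1 atm) above the reactant at its lowest located minimum at ωB97M-V/def2-TZVP//B3LYP-D3(BJ)/def2-SVP in the gas phase. Handling the low modes after Grimme brings a 17.7 kcal/mol barrier in free energy (low modes after Grimme, 1 atm) above the reactant at its lowest located minimum at ωB97M-V/def2-TZVP//B3LYP-D3(BJ)/def2-SVP in the gas phase. The standard state of a free energy for dissolved molecules is a fixed reference concentration, where a gas takes a fixed reference pressure. On that footing the harmonic treatment has an 18.5 kcal/mol barrier in free energy (harmonic, 1 M) above the reactant at its lowest located minimum at ωB97M-V/def2-TZVP//B3LYP-D3(BJ)/def2-SVP in the gas phase. The low-mode treatment has a 17.7 kcal/mol barrier in free energy (low modes after Grimme, 1 M) above the reactant at its lowest located minimum at ωB97M-V/def2-TZVP//B3LYP-D3(BJ)/def2-SVP in the gas phase.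

Now keep the geometries and change the method. The barrier in electronic energy above the reactant at its lowest located minimum in the gas phase, always with the saddle point and the minima on both sides as optimised at B3LYP-D3(BJ)/def2-SVP, comes to 13.4 kcal/mol at B3LYP-D3(BJ)/def2-SVP, 15.3 kcal/mol at ωB97X-D/6-311+G(d,p), 16.4 kcal/mol at ωB97X-D/def2-TZVP and 16.1 kcal/mol at ωB97M-V/def2-TZVP. Taking the first of the newer methods, going from B3LYP-D3(BJ)/def2-SVP to ωB97X-D/6-311+G(d,p)//B3LYP-D3(BJ)/def2-SVP, in electronic energy in the gas phase, raises the barrier, counted from the reactant at its lowest located minimum, by 1.9 kcal/mol. With the other basis set, going from B3LYP-D3(BJ)/def2-SVP to ωB97X-D/def2-TZVP//B3LYP-D3(BJ)/def2-SVP, in electronic energy in the gas phase, raises the barrier, counted from the reactant at its lowest located minimum, by 3.0 kcal/mol.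

A solvent continuum comes last. For the nonpolar case, going from the gas phase to a conductor-like polarizable continuum model of toluene at B3LYP-D3(BJ)/def2-SVP, in electronic energy, lowers the barrier, counted from the reactant at its lowest located minimum, by 1.1 kcal/mol. Beside it, going from the gas phase to the SMD (solvation model based on density) continuum model of toluene at B3LYP-D3(BJ)/def2-SVP, in electronic energy, lowers the barrier, counted from the reactant at its lowest located minimum, by 1.3 kcal/mol. For the polar case, going from the gas phase to a conductor-like polarizable continuum model of acetonitrile at B3LYP-D3(BJ)/def2-SVP, in electronic energy, lowers the barrier, counted from the reactant at its lowest located minimum, by 2.3 kcal/mol. Beside that, going from the gas phase to the SMD (solvation model based on density) continuum model of acetonitrile at B3LYP-D3(BJ)/def2-SVP, in electronic energy, lowers the barrier, counted from the reactant at its lowest located minimum, by 2.2 kcal/mol.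

Where does the step lead? The path has a reaction energy in electronic energy between the minima at the two ends of the path at ωB97M-V/def2-TZVP//B3LYP-D3(BJ)/def2-SVP in the gas phase that comes to -11.0 kcal/mol. The geometry's own method has a reaction energy in electronic energy between the minima at the two ends of the path at B3LYP-D3(BJ)/def2-SVP in the gas phase that comes to -12.5 kcal/mol. The step also shows a reaction energy in electronic energy between the separate, relaxed molecules of the two sides at ωB97M-V/def2-TZVP//B3LYP-D3(BJ)/def2-SVP in the gas phase that comes to -2.0 kcal/mol. The blind forecast of -12.0 kcal/mol for the reaction energy in electronic energy between the separate, relaxed molecules of the two sides at ωB97M-V/def2-TZVP//B3LYP-D3(BJ)/def2-SVP in the gas phase lies 10.0 kcal/mol under the calculated value.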